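Bonds to make and break in `C=C[C:3]#[N+:9][O-:8].COC(=O)[C:7](SC)=[CH2:2]>>C=C[C:3]1=[N:9][O:8][C@@:7](SC)(C(=O)OC)[CH2:2]1`: C3-C2 and O8-C7 are the two that form, and none breaks. Two others change order as drawn. C3-N9 drops from a triple bond to a double bond, and C2-C7 drops to a single bond.

Now the left side, atom by atom. One partner, `C=C[C:3]#[N+:9][O-:8]`, is a nitrile oxide with a vinyl group on C3. Its chain runs C3, N9, O8, with a formal plus charge on N9 and a formal minus charge on O8. The other partner, `[CH2:2]=[C:7](SC)C(=O)OC`, is a methyl acrylate with a methylthio group on C7. So C7 carries both the sulfur and the ester group, and C2 is the bare methylene end of the alkene.

Next, who pairs with whom. The ends of the chain are C3 and O8, and the alkene offers C2 and C7. As drawn, C3 pairs with the methylene end C2, and O8 pairs with C7, the carbon holding both substituents.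

The right side is `C=C[C:3]1=[N:9][O:8][C@@:7](SC)(C(=O)OC)[CH2:2]1`. C3, N9, O8, C7 and C2 now close a ring, an isoxazoline, and the formal charges are gone. N9 ends with a double bond to C3 and a single bond to O8. O8 stands between N9 and C7. C2 is a ring methylene between C3 and C7. C7 now holds four different groups: O8, C2, the sulfur of the methylthio group and the ester carbon. It is a stereocentre, drawn with one configuration. C3 keeps the vinyl group, which carries no label and is drawn the same on both sides. No hydrogen changes place.

At the saddle point the reacting atoms form a ring of five atoms, and the ester carbonyl group is s-trans to the reacting C2-C7 double bond. How high is that saddle point?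

Each number in a solvent rests on single points at the gas-phase geometries, in electronic energy at B3LYP-D3(BJ)/def2-SVP, and is set against the gas phase; the barrier is counted from the complex of the two partners; up to 0.5 kcal/mol counts as about the same. For this step the calculation finds a barrier of 9.7 kcal/mol in the gas phase. Acetonitrile raises the barrier by 0.8 kcal/mol in the conductor-like model and raises it by 0.8 kcal/mol in SMD. Toluene raises the barrier by 0.4 kcal/mol in the conductor-like model and raises it by 0.7 kcal/mol in SMD: the first counts as about the same as in the gas phase. Acetonitrile and toluene leave the barrier about where the other does, 0.4 kcal/mol apart, both in the conductor-like model. The charges are IAO charges. The labelled atoms are the nitrile oxide's C3, N9 and O8 and the alkene carbons C2 and C7: C3-C2 and O8-C7 form, C3-N9 drops to a double bond and C2-C7 drops to a single bond. Signs aside, the labelled atoms bear about as much charge at the transition state as at the reactant end of the path. In every 100 steps computed alike whose labelled atoms bear about as much charge, signs aside, at the transition state, acetonitrile in the conductor-like model lowers the barrier in 51, raises it in 16 and leaves it about the same in 33: this step belongs to the 16 with the higher barrier; in SMD acetonitrile raises this step's barrier.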